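`F/[CH:7]=[CH:2]/[CH:5]=[CH2:8].C1CC1[CH:1]=[O:4]>>F[C@H:7]1[CH:2]=[CH:5][CH2:8][C@H:1](C2CC2)[O:4]1`

`F/[CH:7]=[CH:2]/[CH:5]=[CH2:8].CC(C)[CH:1]=[O:4]>>CC(C)[C@@H:1]1[CH2:8][CH:5]=[CH:2][C@@H:7](F)[O:4]1`

The pair shown is made of two reactions of a single class: from left to right as drawn, a hetero-Diels-Alder reaction of a diene with a heterodienophile each time.

The cyclopropyl member and the isopropyl member share one left-hand partner, a fluorinated diene whose four-carbon chain runs C7, C2, C5, C8, with double bonds at C7-C2 and C5-C8 and the fluorine on C7. Beside it stands an aldehyde with its carbon-oxygen double bond at C1-O4: in the cyclopropyl member a cyclopropyl group is attached to C1, and in the isopropyl member an isopropyl group. Each right-hand side is a single molecule, a six-membered ring made up of O4, C7, C2, C5, C8 and C1. In both members, that side has two bonds which the left-hand side lacks: C8-C1 and C7-O4. C5-C2 rises to a double bond, while C8-C5, C2-C7 and C1-O4 each drop to a single bond. No link between two atoms of the left-hand side is gone from the right-hand side. The one group changed from member to member is the substituent on C1. On the left-hand side it sits on the carbonyl carbon C1, and on the right-hand side on the ring carbon C1, between O4 and C8: on each side, directly on an atom whose bonds change.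

The structures of reactants and products were optimised once, in the gas phase, and both media use them; two reaction energies within 1.0 kcal/mol of each other are too close to call; otherwise the more negative one is named as the lower; the level B3LYP-D3(BJ)/def2-SVP and electronic energy are common to the four reaction energies; either member's reaction energy is a difference between the separate, relaxed molecules of the two sides: right-hand side less left-hand side.

In the gas phase the reaction energy of the cyclopropyl member is -31.6 kcal/mol and that of the isopropyl member -34.0 kcal/mol; the two differ by 2.4 kcal/mol, with the isopropyl member the lower.

In a conductor-like polarizable continuum model of acetonitrile, -29.2 kcal/mol is computed as the reaction energy of the cyclopropyl member, -31.8 kcal/mol as that of the isopropyl member: the isopropyl member is lower in reaction energy by 2.6 kcal/mol.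

Run the isopropyl member's reaction forwards and the cyclopropyl member's backwards, on paper: the energy of that exchange is the isopropyl member's reaction energy less the cyclopropyl member's.

Putting the conductor-like model of acetonitrile in place of the gas phase shifts the cyclopropyl member's reaction energy by +2.4 kcal/mol and the isopropyl member's by +2.2 kcal/mol; with its sign, the difference is -2.4 kcal/mol before and -2.6 kcal/mol after the change, 0.2 kcal/mol apart.

The count for this class covers 479 pairs built from 470 reactions: this change of medium shifts a reaction energy by 2.1 kcal/mol and the difference within a pair by 0.6 kcal/mol, median sizes; in eight pairs out of ten the difference changes by at most 1.3 kcal/mol; a lower member is named in the gas phase in 337 pairs; in the conductor-like model of acetonitrile that member stays lower in 318, gives way in 1, and the call is too close in 18; this pair is part of that count.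

In the case of one more pair from this class, take the difference as it stands in the gas phase and use that value in the conductor-like model of acetonitrile: eight pairs out of ten stay within 1.3 kcal/mol; the ranking is kept in 318 of 337 ranked pairs; single reaction energies are shifted at least twice as much, 2.1 kcal/mol against 0.6 kcal/mol in the median; what is measured is the change of medium, not the error of the continuum model.

This pair: a change of 0.2 kcal/mol in the difference, within the 1.3 kcal/mol that covers eight pairs in ten; and the isopropyl member keeps the lower reaction energy from the gas phase to the conductor-like model of acetonitrile.

How often such an estimate holds was counted on some computed cases of the class; for further cases it may hold less often.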